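Which groups sit on the reacting atoms? The step as drawn is `CC(C)[C:6]#[N+:7][CH-:8]/[CH:4]=[N:1]/C>>CC(C)[c:6]1[n:1](C)[cH:4][cH:8][n:7]1`.

The step drawn here, read from left to right, is a ring closure of a C-imidoyl nitrile ylide to an imidazole.

What does the reactant carry at these atoms? C6 bears the isopropyl group and is triple-bonded to N7, which has the formal positive charge. N7 is joined to C8, which has one hydrogen and the formal negative charge. C4 has one hydrogen and is double-bonded to N1, and N1 bears the methyl group.

Which bonds change? C6-N1 forms, joining the carbon with the isopropyl group to the nitrogen with the methyl group. C6-N7 drops to a double bond, C4-N1 drops to a single bond, and C8-C4 rises to a double bond.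

What becomes of the formal charges? The product as drawn is neutral, and its ring has five atoms.

All barriers rest on electronic energies from B3LYP-D3(BJ)/def2-SVP; a barrier is counted from the reactant at its lowest located minimum; a solvent model enters by single points alone, on the geometries optimised in the gas phase. For this step a barrier of 1.9 kcal/mol in the gas phase stands beside one of 2.8 kcal/mol in a conductor-like polarizable continuum model of acetonitrile; the shift with the change of medium is +0.9 kcal/mol. Among the steps counted for the class, 77 in all, this change of medium moves the barrier by +0.9 kcal/mol in the median; +0.5 kcal/mol to +1.3 kcal/mol covers eight of ten steps; this step is one of the counted; it lies within that span. As for a further step of this class, the class's rule gives that step's barrier in the conductor-like model of acetonitrile as the one in the gas phase plus 0.9 kcal/mol, plus or minus 0.4 kcal/mol, the span's greatest distance from the median; the margin tells how well the one medium's barrier can stand in for the other's, nothing on the continuum model's accuracy. Put to this step, the rule gives 1.9 kcal/mol plus 0.9 kcal/mol, or 2.8 kcal/mol: to the tenth the barrier computed in the conductor-like model of acetonitrile; with nothing added the gap would be 0.9 kcal/mol.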